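In `CC(=O)[N-:2][N+:5](C)=[CH2:4].CNC(=O)[CH:8]=[CH2:3]>>CNC(=O)[C@@H:8]1[CH2:4][N:5](C)[N:2](C(C)=O)[CH2:3]1`, the bonds to be made are C4-C8 and N2-C3, and the double bonds C4-N5 and C8-C3 each drop to a single bond. The step drawn here, read from left to right, is a 1,3-dipolar cycloaddition of an azomethine imine to an alkene. The dipole is `[CH2:4]=[N+:5](C)[N-:2]C(C)=O`: N2 carries the formal negative charge and an acetyl group, N5 carries the formal positive charge and a methyl group, and N5 is double-bonded to the methylene carbon C4. The alkene is `[CH2:3]=[CH:8]C(=O)NC`: C3 is its terminal methylene carbon, and C8 bears one hydrogen and the methylcarbamoyl group, joined through that group's carbonyl carbon. Of the two alkene carbons, C8 meets the methylene end C4 of the dipole, and the terminal C3 meets the acetylated N2. The product `CNC(=O)[C@@H:8]1[CH2:4][N:5](C)[N:2](C(C)=O)[CH2:3]1` has a new five-membered ring with two adjacent nitrogens and no formal charges: N2 now bears the acetyl group and C3, N5 bears the methyl group and C4, and C8, a stereocentre, bears the methylcarbamoyl group and C4. B3LYP-D3(BJ)/def2-SVP, gas phase, for energies, geometries and harmonic frequencies alike; in this class two molecules meet at the saddle point, and both barriers count from the separated molecules. The transition state computed for this step is the exo one. No vibration is ever at rest; what all of them keep at absolute zero is the zero-point energy, and its change enters the barrier. In electronic energy the barrier is 3.1 kcal/mol, with zero-point energy 4.6 kcal/mol: this step's correction comes to +1.5 kcal/mol. Over 101 counted steps of the class: a median correction of +1.5 kcal/mol, +1.2 kcal/mol to +1.7 kcal/mol for four in five; this step's correction lies inside that range. For a further step of the class: its electronic barrier plus 1.5 kcal/mol, margin 0.3 kcal/mol: enough in at least four of five counted steps. Checked on this step itself: 4.6 kcal/mol from the rule, 4.6 kcal/mol from the calculation, a distance of 0.0 kcal/mol, inside the margin.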